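Which bonds change in each of the two reactions below, and what does the calculation find for them?

`C[C:11](C)([CH:10]=O)[CH:8](O)[CH3:3]>>C[C:11](C)=[CH:8]O.O=[CH:10][CH3:3]` is the first reaction, and `[H]/N=[C:2](\N)[C:13](=O)/[N:4]=[CH:6]/C>>C[C-:6]=[N+:4]=[C:13]=O.[H]/N=[CH:2]\N` is the second reaction. Take the named atoms of the hydroxy aldehyde `[CH3:3][CH:8](O)[C:11](C)(C)[CH:10]=O` to begin with. C3 is a methyl carbon, and it is bonded to C8. C8 is the alcohol carbon: it carries the hydroxyl group and one hydrogen atom, and its other carbon neighbour is C11. C11 is a quaternary carbon, bearing two unlabelled methyl groups and bonded to C8 and C10. C10 is the aldehyde carbon, with a double bond to oxygen and one hydrogen atom. The chain of named atoms thus runs C3, C8, C11, C10. The hydrogens of this molecule sit on the three methyl groups, on C8, on C10 and on the hydroxyl oxygen.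

The reactant of the second reaction is `[H]/N=[C:2](\N)[C:13](=O)/[N:4]=[CH:6]/C`. C2 is an amidine carbon: it has a double bond to a nitrogen that bears a hydrogen atom and a single bond to an amino group. C13 is a carbonyl carbon, and it stands between C2 and N4. N4 is an imine nitrogen, with a single bond to C13 and a double bond to C6. C6 is the imine carbon, and it carries a methyl group and H6. H6 is the one named hydrogen atom of this reactant. The hydrogens here sit on the methyl group, on C6 and on the two nitrogens of the amidine unit.

Now to the changes in the hydroxy aldehyde. C11-C10 breaks, and the aldehyde carbon parts from the quaternary carbon. C8-C3 breaks, and the methyl carbon parts from the alcohol carbon. C3-C10 forms, and the methyl carbon comes to rest on the aldehyde carbon. C11-C8 rises to a double bond. The reacting atoms form a ring of four atoms at the transition state: C3, C8, C11 and C10. At the end stand the enol `C[C:11](C)=[CH:8]O` and acetaldehyde `O=[CH:10][CH3:3]`. The enol has its hydroxyl group on C8 and the two unlabelled methyl groups on C11, at the two ends of the new double bond. In acetaldehyde, C10 is still an aldehyde carbon and now bears C3. Every hydrogen atom stays on the atom that held it.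

Now to the changes in the second reaction. C13-C2 breaks, and the amidine carbon parts from the carbonyl carbon. C6-H6 breaks and C2-H6 forms, and H6 passes from the imine carbon to the amidine carbon. C13-N4 rises to a double bond, and C13 then has double bonds on both of its sides. The reacting atoms form a ring of five atoms at the transition state: C2, C13, N4, C6 and H6. At the end stand `C[C-:6]=[N+:4]=[C:13]=O` and formamidine `[H]/N=[CH:2]\N`. The cumulated chain runs from the methyl group through C6, N4 and C13 to the oxygen, with a formal minus charge on C6 and a formal plus charge on N4. In formamidine, C2 holds its two nitrogens and the former H6. The bonds from C2 to these nitrogens are the same on both sides of the drawing.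

The two drawings have some features in common. Each reactant bears a carbonyl group, each carbonyl oxygen stays on its carbon, and in each reaction a carbon-carbon bond at the carbonyl carbon breaks. Two bonds break in each reaction and one forms. They part company in what moves: a methyl carbon in the first reaction, a hydrogen atom in the second. The two bonds that break are both carbon-carbon bonds in the first reaction, while in the second one is a carbon-carbon bond and one a bond to hydrogen. The atom that takes up the moving group is the carbonyl carbon in the first reaction and the amidine carbon in the second. Nitrogen appears in the second reaction alone, and formal charges appear in its drawing alone.

For these two carbonyl compounds coming apart, one or more of the bonds that form or break in the second reaction end at a hydrogen atom, in the first reaction none does; both start from one molecule and end as more than one; the two are paired because their electronic barriers lie within 5.0 kcal/mol, their heavy atoms within three, they share no molecule and are not of one class.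

All barriers here stand at ωB97M-V/def2-TZVP on geometries from B3LYP-D3(BJ)/def2-SVP in the gas phase; each barrier is counted from the minimum at the reactant end of the path. A frequency calculation at B3LYP-D3(BJ)/def2-SVP gives the zero-point and thermal terms; the temperature is 298.15 K.

For the first reaction, in kcal/mol: 80.8 in electronic energy, 78.5 with zero-point energy, 78.3 as an enthalpy, 79.2 as a free energy (harmonic, 1 atm), 78.8 as a free energy (low modes after Grimme, 1 M).

The second reaction's barrier in kcal/mol: electronic energy 81.8; with zero-point energy 77.3; enthalpy 77.6; free energy (harmonic, 1 atm) 76.8; free energy (low modes after Grimme, 1 M) 76.9.

A move of the standard state from 1 atm to 1 M changes neither free-energy barrier: one species goes in and one saddle point comes out in each reaction. Apart from the standard state, the last step moves the first reaction's barrier by about -0.4 and the second's by about 0.0 kcal/mol: the low modes' treatment after Grimme.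

In electronic energy the two barriers lie within 1.0 kcal/mol of each other; in free energy (low modes after Grimme, 1 M) the first reaction's is the higher by 1.9 kcal/mol.

Zero-point energy changes the first reaction's barrier less the second's by +2.2, the step to enthalpy by -0.5, the step to free energy by +1.7 and the last step by -0.5 kcal/mol: +2.9 kcal/mol in all, from -1.0 kcal/mol in electronic energy to +1.9 kcal/mol in free energy (low modes after Grimme, 1 M); a plus raises the first reaction's barrier against the second's.

The largest of the four parts is that of zero-point energy; among pairs of this kind (a hydrogen at the changing bonds in one reaction alone; both from one molecule to more than one) chosen as this one is, computed alike, in which one step leads at all, it is that step in 81 of every 100.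

Adding zero-point energy moves the second reaction's barrier by -4.5 and the first reaction's by -2.3 kcal/mol: the second reaction's step is the lower.

C6-H6 sits at the imine end of the second reaction's chain, where it ties H6 to the carbon that carries the methyl group.

As drawn, the first reaction starts with twelve bonds to hydrogen, the second with seven.

The first reaction has twelve modes above 2,500 cm-1 in the reactant and twelve at the saddle point; the second has seven and six; in both the first count equals the number of bonds to hydrogen atoms; C6-H6, the one bond to hydrogen that breaks in the second reaction, stands beside one such mode that is missing at its saddle point; the first reaction has no bond to hydrogen that breaks and keeps every such mode.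

The modes above 2,500 cm-1 move the first reaction's barrier by +0.1 and the second's by -4.6 kcal/mol: the second reaction's part is the lower; all other modes together move the first's by -2.4 and the second's by +0.1 kcal/mol.

The zero-point step is the lower where a hydrogen is among the atoms whose bonds form or break, as in 82 of 100 pairs of this kind; here every pair of the kind is counted, whichever step leads, and only the two zero-point steps are compared.

Stretches of bonds to hydrogen make up the modes above 2,500 cm-1; the second reaction's saddle point has one such stretch fewer than the reactant, that of the bond to hydrogen that breaks, and that stretch's zero-point energy comes off the barrier; of the gap of 4.7 kcal/mol that the modes above 2,500 cm-1 put between the two zero-point steps, all other modes together close 2.5 kcal/mol again.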